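How far can someone get with this step from the drawn structures alone?

Let us begin with what the forecaster could see: the structures and the bonds that change. It could see no number from the calculation. Here is the reaction as drawn: `c1c(ccc(c1)F)/[N:2]=[CH:11]/c1c(-n2cccc2)cccc1.C1CC[N:9]([C:1]2CCOC[CH:7]=2)[C@@H]1[C:5](=O)[OH:10]>>C1CC/[N+:9]([C@@H]1[C:5]([O-:10])=O)=[C:1]1/CCOC[C@H:7]1[C@H:11]([NH:2]c1ccc(F)cc1)c1c(-n2cccc2)cccc1`

The drawing shows an addition of a proline enamine to an imine.

Read the labels with care. In the reactants, C7 is a ring carbon joined to C1 by a double bond, and C1 carries N9 of the proline ring. C11 is joined to N2 by a double bond, and H10 sits on O10 of the acid. Two bonds form, C11-C7 and N2-H10, and one breaks, H10-O10. In the drawn product, C1-C7 and N2-C11 have become single bonds, and N9 bears a positive charge and has a double bond to C1, while O10 bears a negative charge.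

From these structures one would expect C7 to attack C11 with the acid delivering H10 to N2 in one cyclic event. The forecaster reasoned that the enamine would be a good donor, with the nitrogen lone pair pushing density onto C7. It expected C11 to be a moderate electrophile until protonation begins. The fluoroaryl group on N2 should reduce basicity only mildly, and N2 should pull the proton strongly. The forecaster reasoned that separated charge would be costly in the gas phase. It expected the proton to be largely on N2 in the transition structure, with N2-H10 somewhat stretched. The forecaster judged the C11-C7 distance to be typical of an enamine attack on an activated electrophile. The forecaster assumed that an attraction between acid and imine would keep down the electronic barrier, and it expected the tightening of the two associated partners to add a cost in entropy.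

Now for the calculation.

The origin of energies and geometries is the neural network potential OrbMol v2.

The zero is the complex of the two partners, in gas-phase free energy (298 K and 1 atm, Grimme's treatment of low modes).

For this step the calculation yields a barrier that comes to 19.1 kcal/mol. The start is one located arrangement of the partners, in one conformer, which need not be the lowest.

The blind guess of 14.0 kcal/mol for the barrier lies 5.1 kcal/mol under the calculated value.

The two sides of the step compare through a 3.4 kcal/mol reaction energy from one end of the path to the other.

Next come the bonds themselves. Bond orders are of Wiberg's kind, taken from GFN2-xTB. The three bonds that form or break appear as C11-C7 with a bond order of 0.29 in the transition structure, N2-H10 with a bond order of 0.80 and H10-O10 with a bond order of 0.09. On the enamine side the computation finds C1-C7 with a bond order of 1.41 and N9-C1 with a bond order of 1.34. The imine shows N2-C11 with a bond order of 1.37, and the carboxyl group shows O10-C5 with a bond order of 1.41.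

Distances complete the picture. For the acid's bond to the proton the calculation finds H10-O10 at 0.98 Å at the start of the path and H10-O10 measuring 1.65 Å in the transition state. The new carbon-carbon bond appears as C11-C7 measuring 2.27 Å at the saddle.

The guess of 2.10 Å for C11-C7 is 0.17 Å shorter than the calculated value.

The optimised structure on the other side has C11-C7 of length 1.58 Å at the path's product end. Nitrogen N2 carries its proton with an N2-H10 length of 1.02 Å at the path's end and N2-H10 measuring 1.05 Å at the saddle point.

The guess of 1.20 Å for N2-H10 is 0.15 Å longer than the calculated value. The potential aims to copy ωB97M-V with def2-TZVPD. The energy of the saddle point was lowered by three tenths of a kcal/mol, a shift fitted to DFT on steps of this kind.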